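`C[C:1]1(C)[C:5](O)=[C:7](N)[C@H:4]1N`

Let us begin with what changes at the opening: in step 1 C1-C4 breaks. The molecule in question is `CC1(C)C(O)=C(N)[C@H]1N`, and with labels on the atoms that matter it reads `C[C:1]1(C)[C:5](O)=[C:7]([NH2:2])[C@H:4]1N`. What do you see in it? A ring of four carbons. Read it round with me. C1 carries two methyl groups. C5 carries the hydroxyl group and is drawn with a double bond to C7. C7 carries the amino group whose nitrogen is N2. C4 carries a hydrogen and an amino group of its own, and it is bonded to C7 on one side and to C1 on the other.

What does taking out one ring bond leave you with? A ring with one bond gone is a chain. In the reactant the bond C1-C4 is there, and in the product it is lost. The other three ring bonds change their drawn order: C5-C1 rises to a double bond, C5-C7 drops to a single bond, and C7-C4 rises to a double bond. The product is `CC(C)=C(O)/C(N)=C\N`, with labels `C[C:1](C)=[C:5](O)/[C:7](=[CH:4]\N)[NH2:2]`. You read off it an open chain of four carbons, C1, C5, C7 and C4, with a double bond on either side and a single bond in the middle. Where do the groups stand? The methyl groups on C1, the hydroxyl group on C5, N2 on C7, and an amino group beside a hydrogen on C4.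

Now set the third picture beside these two, the saddle point. There the reacting atoms form a ring of four atoms. A word on terms before any number: by bond order is meant the Wiberg bond order in the IAO basis, by charge the IAO charge, at B3LYP-D3(BJ)/def2-SVP on the data set's geometries. How long is the breaking bond there, and what bond order does it hold? The optimised structure has C1-C4 at 2.26 Å at the saddle point of step 1, and a bond order of 0.48 for C1-C4. And the three bonds that change their order? For these the calculation finds a bond order of 1.23 for C5-C1, a bond order of 1.46 for C5-C7 and a bond order of 1.22 for C7-C4.

Before you turn to the second step, one note on the labels. Labels run through the whole chain; which of several like atoms carries a label into the next step is our convention and no finding.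

What changes next? In step 2 C5-C4 forms and C5-C7 breaks. Set the two drawings side by side. In the reactant C5 is bonded to C7, and C4 is the neighbour of C7 across a double bond. In the product, `CC(C)=C(O)C(N)[C-]=[NH2+]`, with labels `C[C:1](C)=[C:5](O)[CH:4](N)[C-:7]=[NH2+:2]`, C5 is bonded to C4. C5 keeps its hydroxyl group and its double bond to C1. What is left around C7? Two neighbours, C4 and N2. The drawing gives C7 a formal negative charge and N2 a formal positive charge. C7-N2 rises to a double bond, and C7-C4 drops to a single bond. C4 bears four single bonds in this product: to its hydrogen, to its amino group, to C5 and to C7.

What does the saddle point of this step look like? Three of the four reacting atoms form a ring, and a bond that changes lies outside it. Which three? C5, C7 and C4. How long are the two bonds that C5 holds in that ring? The computed geometry shows 1.76 Å for C5-C4 and 1.66 Å for C5-C7 at the saddle point of step 2. Their bond orders come out as a bond order of 0.56 for C5-C4 and a bond order of 0.67 for C5-C7. For the other two changing bonds you find a bond order of 1.21 for C7-N2 and a bond order of 1.18 for C7-C4.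

From the first structure to the last, by the labels: C5-C4 is there at the end and was not at the start; C1-C4 and C5-C7 were there at the start and are not at the end.

Two questions stay open, and you may take them home. Is there a saddle point of another kind open to the product of the first step? Does the last structure have a step of its own waiting behind it?

Now the energies.

At B3LYP-D3/TZVP in the gas phase, all energies are electronic energies, without zero-point or thermal corrections; a barrier counts from the molecule before its step, optimised on its own. The energies are the RGD1 data set's own, at B3LYP-D3/TZVP; the set tied each saddle point to its reaction by a trained classifier and reports no path followed from any of them at a DFT level; bond orders and charges are ours, at B3LYP-D3(BJ)/def2-SVP on its geometries. The data set lists step 1 in the opposite direction: there the side told here as the reactant is listed as the product, and the barrier told here is counted from the data set's own energies of the saddle point and of that side. We have joined these steps, which the data set holds as separate entries: one entry's product is the next entry's reactant, and its energies in the two entries agree within 0.05 kcal/mol. The numbers do not say that a molecule would take this road. In kcal/mol, with the starting molecule at zero: step 1 climbs 37.1 to 37.1 and ends at -11.7; step 2 climbs 59.9 to 48.2 and ends at 27.1.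

How is one of these heights made? Take the second step: the product of step 1 lies 11.7 kcal/mol below the starting molecule; step 2's barrier is 59.9 kcal/mol; so its saddle point lies 48.2 kcal/mol above the starting molecule. On the top of this road: the highest point of this chain is the saddle point of step 2, 48.2 kcal/mol above the starting molecule. The largest rise from a point of this chain to a later saddle point is 59.9 kcal/mol, from the product of step 1 to the saddle point of step 2. On where this road stops: this chain ends 27.1 kcal/mol above the starting molecule. Stand on the product of the first step and look both ways: from the product of step 1 the way back is lower than the way on: 48.8 kcal/mol back over step 1's saddle point, 59.9 kcal/mol on over step 2's. And the verdict on the two steps: step 2 has the largest barrier, 59.9 kcal/mol, which is also the largest rise to any later saddle point: judged by electronic energy, it is the slowest step of this chain.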